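`C/[N:8]=[N+:1](\C)[N-:4]C(=O)C(F)(F)F.C1CC1[CH:2]=[CH2:5]>>C[N:8]1[N:1](C)[N:4](C(=O)C(F)(F)F)[CH2:5][C@H:2]1C1CC1`

`C/[N:8]=[N+:1](\C)[N-:4]C(=O)C(F)(F)F.C[CH:2]=[CH2:5]>>C[N:8]1[N:1](C)[N:4](C(=O)C(F)(F)F)[CH2:5][C@H:2]1C`

One class holds both reactions shown: taken from left to right as drawn, either one is a 1,3-dipolar cycloaddition of an azimine to an alkene.

Same in both: the left-hand side holds one azimine, a chain of three nitrogens, N8, N1 and N4. N8 carries a methyl group and is double-bonded to N1. N1 carries a methyl group and the formal plus charge. N4 carries the formal minus charge and a trifluoroacetyl group. Beside the azimine stands a terminal alkene, with C2 and C5 joined by the double bond: C5 is the bare methylene end, C2 the end that bears a group.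

The right-hand side of each reaction is one molecule, a saturated five-membered ring of N8, N1, N4, C5 and C2, with no formal charges. New on this side: N8-C2 forms and N4-C5 forms, and these two bonds close the ring. What is gone is the second bond of each double bond: N8-N1 drops to a single bond, and C2-C5 drops to a single bond. Neither pair of atoms comes apart.

The one changed group sits on C2. In the cyclopropyl member it is a three-membered carbon ring, joined to C2 through one of its carbons; in the methyl member it is a methyl group. On the left, C2 is the substituted alkene carbon. On the right, it is the ring carbon bonded to N8 and C5, and the group stands on it there too. On both sides, then, the group stands directly on an atom whose bonds change.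

Reactants and products keep the structures optimised at B3LYP-D3(BJ)/def2-SVP, at whichever level their energy is computed; the reaction energies compared are electronic ones, for the gas phase; which member has the lower, that is the more negative, reaction energy is said only for differences above 1.0 kcal/mol; right-hand side less left-hand side, taken between the separate, relaxed molecules of the two sides: that is either member's reaction energy.

At B3LYP-D3(BJ)/def2-SVP the reaction energy of the cyclopropyl member is -42.8 kcal/mol and that of the methyl member -44.8 kcal/mol; the methyl member's reaction energy is the lower of the two, by 2.0 kcal/mol.

The cyclopropyl member has a reaction energy of -44.4 kcal/mol at ωB97M-V/def2-TZVP, the methyl member one of -45.6 kcal/mol: a difference of 1.2 kcal/mol, and the methyl member lies lower.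

Subtracting the cyclopropyl member's reaction energy from the methyl member's gives the energy of a formal exchange: the methyl member's reaction forwards, the cyclopropyl member's backwards.

On going from B3LYP-D3(BJ)/def2-SVP to ωB97M-V/def2-TZVP the reaction energy of the cyclopropyl member shifts by -1.6 kcal/mol, the one of the methyl member by -0.8 kcal/mol; the difference reads -2.0 kcal/mol at B3LYP-D3(BJ)/def2-SVP and -1.2 kcal/mol at ωB97M-V/def2-TZVP and so changes by 0.8 kcal/mol.

The count for this class covers 300 pairs built from 222 reactions: signs aside, the median is 1.4 kcal/mol for a reaction energy's shift and 0.8 kcal/mol for a difference's change, and 1.4 kcal/mol bounds the change in eight pairs out of ten; for the 235 pairs that can be ranked at B3LYP-D3(BJ)/def2-SVP, the ranking at ωB97M-V/def2-TZVP is the same in 214, reversed in none and too close to call in 21; this pair was itself counted for the class.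

Given a further pair from this class, no correction is applied: the difference at B3LYP-D3(BJ)/def2-SVP is taken over at ωB97M-V/def2-TZVP, and eight times out of ten that misses by 1.4 kcal/mol or less; the lower member stays the lower in 214 of 235 pairs that can be ranked; single reaction energies are shifted more, but less than twice as much: 1.4 kcal/mol against 0.8 kcal/mol in the median; the counts compare one setting with the other and give no verdict on either level.

In this pair the difference changes by 0.8 kcal/mol, within the rule's 1.4 kcal/mol; the methyl member stays the lower member, at B3LYP-D3(BJ)/def2-SVP and at ωB97M-V/def2-TZVP.

How often such an estimate holds was counted on some computed cases of the class; for further cases it may hold less often.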